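`C1C[N+:6]([O-:4])=[CH:7]C1.COC(=O)[C:3]#[N:5]`

Begin with the bonds to be made and broken: C7-N5 and O4-C3 are the new ones in `C1C[N+:6]([O-:4])=[CH:7]C1.COC(=O)[C:3]#[N:5]>>COC(=O)[C:3]1=[N:5][C@H:7]2CCC[N:6]2[O:4]1`. The step drawn here, read from left to right, is a 1,3-dipolar cycloaddition of a nitrone to a nitrile.

What is the left-hand molecule, `[O-:4][N+:6]1=[CH:7]CCC1`? It is the nitrone, and you find its reacting nitrogen and carbon inside a ring of five atoms: N6, C7 and three methylene carbons. N6 carries a formal plus charge, and O4, bound to N6, carries a formal minus charge. C7 is joined to N6 by a double bond, and it bears one hydrogen and one methylene carbon of the ring.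

And the partner, `COC(=O)[C:3]#[N:5]`? That is the nitrile. C3 is tied to N5 by a triple bond, and C3 also carries a methyl ester group, attached through the carbonyl carbon. N5 bears nothing else.

Which atom meets which? O4 bonds to C3, and C7 bonds to N5. That makes two bonds that form, and you will find none that breaks outright. What becomes of the multiple bonds? C7-N6 drops to a single bond. N5-C3 drops to a double bond. O4-N6 is drawn as a single bond on both sides of the arrow. At the saddle point the reacting atoms C3, O4, N6, C7 and N5 form a ring of five atoms.

What is new in the product, `COC(=O)[C:3]1=[N:5][C@H:7]2CCC[N:6]2[O:4]1`? You now have a second ring of five atoms, closed by O4-C3 and C7-N5 and fused to the original ring along C7-N6. C7 is now a stereocentre, bearing N5, N6, its hydrogen and its methylene carbon. C3 bears O4 and the ester group and keeps a double bond to N5, and the formal charges are gone.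

Both barriers count from the separated molecules, at B3LYP-D3(BJ)/def2-SVP, with geometries and harmonic frequencies of that level, as ideal gases at 298.15 K and 1 atm each; in this class two molecules meet at the saddle point. The Gibbs free energy of activation is the electronic barrier plus the changes in zero-point energy and thermal enthalpy, plus the entropy term, which is minus the temperature times the change in entropy. 4.0 kcal/mol in electronic energy, 17.9 kcal/mol in free energy: a correction of +13.9 kcal/mol. By itself the entropy term is +13.0 kcal/mol: two molecules that moved freely are one unit at the saddle point, and that motion is now vibration. In the 49 reactions counted for this class the median correction is +14.1 kcal/mol, four in five from +13.5 kcal/mol to +14.8 kcal/mol; here it lies inside that range. A margin of 0.7 kcal/mol around the electronic barrier plus 14.1 kcal/mol took in at least four in five of these reactions: keep it for a further reaction. Here: 4.0 kcal/mol plus 14.1 kcal/mol makes 18.1 kcal/mol, against 17.9 kcal/mol computed: 0.2 kcal/mol apart, inside the margin.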